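The reactant `[CH2:3]=[CH:4]/[CH:9]=[CH:7]\[CH2:8]C[Si](C)(C)C` is a diene with a cis double bond at C7-C9 and a methylene end at C3. C8, next to C7, is saturated: it carries H8, a second hydrogen and a trimethylsilylmethyl group. The silicon atom of that group stands one carbon away from C8 and bears three methyl groups. For the ZZ-alkenes path, the labelled reaction is `C[Si](C)(C)C[CH2:8]/[CH:7]=[CH:9]\[CH:4]=[CH2:3]>>C[Si](C)(C)C/[CH:8]=[CH:7]\[CH:9]=[CH:4]/[CH3:3]`. H8 moves from C8 to C3: the H8-C3 bond forms and the H8-C8 bond breaks. C8-C7 and C9-C4 each rise to a double bond, while C7-C9 and C4-C3 each drop to a single bond.

The same bonds change on both paths, and each path goes by the name of its product. The ZZ-alkenes path ends at `[CH3:3]/[CH:4]=[CH:9]\[CH:7]=[CH:8]/C[Si](C)(C)C`, where the trimethylsilylmethyl group and C9 are cis across C8-C7. The EZ-alkenes path ends at `[CH3:3]/[CH:4]=[CH:9]\[CH:7]=[CH:8]\C[Si](C)(C)C`, where these two are trans across that bond. C9-C4 is cis in both products, and C3 is now a methyl carbon.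

The forecaster pictured C8, C7, C9, C4, C3 and H8 in one cyclic arrangement. The forecaster reasoned that the trimethylsilylmethyl group would sit either on the outer rim of that arrangement or inside it. It reasoned that the outer placement would give the EZ-alkenes path and the inner placement the ZZ-alkenes path. The inner group should press against the inward-pointing hydrogen on C3, and the outer group should avoid that contact. The forecaster thought that a silicon atom bearing three methyl groups would make the inner position costly. The forecaster judged that the silicon group would not otherwise set the two paths apart electronically. The forecaster expected that the EZ-alkenes path would have the lower barrier, and it also guessed the size of the gap.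

Unless something else is named, an energy here is an electronic energy at ωB97M-V/def2-TZVP on geometries from B3LYP-D3(BJ)/def2-SVP in the gas phase, and a barrier is counted from the reactant at its lowest located minimum. The blind forecast that the EZ-alkenes path would have the lower barrier holds: the barrier in electronic energy above the reactant at its lowest located minimum at ωB97M-V/def2-TZVP//B3LYP-D3(BJ)/def2-SVP in the gas phase on the ZZ-alkenes path, 39.7 kcal/mol, is higher than that on the EZ-alkenes path, 37.1 kcal/mol. On the size of the separation, the blind forecast of 3.5 kcal/mol for the gap by which the EZ-alkenes path would lie below the other, both barriers taken in electronic energy above the reactant at its lowest located minimum at ωB97M-V/def2-TZVP//B3LYP-D3(BJ)/def2-SVP in the gas phase, came out 0.9 kcal/mol too large, which counts as a hit. The EZ-alkenes path is favoured over the ZZ-alkenes path, of the paths computed, and the barrier in electronic energy above the reactant at its lowest located minimum at ωB97M-V/def2-TZVP//B3LYP-D3(BJ)/def2-SVP in the gas phase of the EZ-alkenes path lies 2.6 kcal/mol below that of the ZZ-alkenes path.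

Next come the two products. The reaction energy in electronic energy between the separate, relaxed molecules of the two sides at ωB97M-V/def2-TZVP//B3LYP-D3(BJ)/def2-SVP in the gas phase on the ZZ-alkenes path, -3.9 kcal/mol, and that on the EZ-alkenes path, -4.3 kcal/mol, are about the same.

What remains is the structure of the two saddle points, where H8 is in transit from C8 to C3. The bond orders are of Wiberg's kind, in the IAO basis and the charges are IAO charges, at B3LYP-D3(BJ)/def2-SVP. The distances from H8 to its two carbons open the question. H8-C3 at the ZZ-alkenes transition state, 1.44 Å, and H8-C8, 1.43 Å, are about the same, and at the ZZ-alkenes transition state, H8-C8 and H8-C3 are about equally far along. The EZ-alkenes saddle point is the next structure to read. H8-C8 at the EZ-alkenes transition state, 1.42 Å, is shorter than H8-C3, 1.46 Å, and at the EZ-alkenes transition state, H8-C8 and H8-C3 are about equally far along. Placed along the reaction coordinate, the transition state is central in both paths. The charges join the distances in the remaining comparison of the two structures: the two paths are about the same in the H8-C3 distance, the H8-C8 distance, the charge on H8, the charge on C8 and the charge on C3, all at the transition state. For comparison, the barrier in electronic energy above the reactant at its lowest located minimum at B3LYP-D3(BJ)/def2-SVP in the gas phase on the ZZ-alkenes path, 36.4 kcal/mol, is higher than that on the EZ-alkenes path, 33.8 kcal/mol.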